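Looking at `C1c2nc(n[c:2](c2CCNC1)[O-:3])Cc1ccccc1.C[CH2:4][Br:5]>>c12[c:2]([O:3][CH2:4]C)nc(Cc3ccccc3)nc2CCNCC1.[Br-:5]`, the forecaster pictured O3 of the anion attacking C4 from the side opposite Br5. As drawn, the step is a halide displacement at carbon by an aryloxide.

The substrate bears its negative charge on O3, and O3 is bonded to C2 of a six-membered ring with two nitrogens. A benzyl group stands on the ring carbon between those nitrogens, and a seven-membered ring holding a third nitrogen is fused to the far side. In bromoethane, C4 is the methylene carbon bonded to Br5. As drawn, O3-C4 forms and C4-Br5 breaks, and bromide is the second product.

The forecaster reasoned that the charge on O3 would spread through C2 into the ring nitrogens. It reasoned that O3 would then be much less basic than a simple alkoxide. The bare anion and the polar bromide would attract each other at close range, and the forecaster expected the electronic saddle point to lie near the energy of the separated partners. It reasoned that merging two molecules into one ordered structure would add an entropy cost to the free energy. The forecaster concluded that this cost would supply the greater part of the barrier. It also reasoned that a stabilised nucleophile would make the step less strongly downhill than a hard alkoxide would. The forecaster inferred a fairly central transition state from this. It expected C4-Br5 to be stretched at that point and O3-C4 to be partly formed.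

Now to the height of the climb. The source of structures and energies is a neural network potential, OrbMol v2. The measure is gas-phase free energy (298 K, 1 atm, Grimme's treatment of low modes), from the separated molecules, if nothing else is said. The computation finds a 14.3 kcal/mol barrier, and the blind forecast of 13.0 kcal/mol for the barrier came out 1.3 kcal/mol too low. The step as drawn carries a reaction energy that comes to -6.8 kcal/mol between the separated, relaxed molecules of the two sides. One initial conformer lies behind the barrier.

Next come the bonds themselves. GFN2-xTB yielded charges and Wiberg bond orders. The reacting centre shows O3-C4 with a bond order of 0.31 at the transition state and C4-Br5 with a bond order of 0.52, beside O3-C2 with a bond order of 1.40. The substrate has given up charge at the transition state, and the bromoethane has taken up charge at the transition state.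

Among the distances, the new link to oxygen shows O3-C4 of length 1.46 Å at the product end of the path. Beside it stands an O3-C4 distance of 2.06 Å at the transition state, and the guess of 2.02 Å for O3-C4 was 0.04 Å too short. In bromoethane the bond to bromine has a C4-Br5 separation of 1.98 Å at the reactant end. The stretched bond gives C4-Br5 measuring 2.46 Å in the transition structure; the guess of 2.37 Å for C4-Br5 ended up 0.09 Å too short. The potential approximates ωB97M-V with def2-TZVPD.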